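The bonds to be made and broken are read from the atom labels of `FC(F)(F)[C:6]#[N+:4][O-:9].FC(F)(F)Oc1cccc([CH:8]=[O:1])c1>>FC(F)(F)Oc1cccc([C@H:8]2[O:9][N:4]=[C:6](C(F)(F)F)[O:1]2)c1`. Two bonds form, C6-O1 and O9-C8, and as drawn no bond breaks outright. On the left stand two separate molecules. In the nitrile oxide, C6 is joined by a triple bond to N4, and N4 by a single bond to O9; N4 carries a formal positive charge and O9 a formal negative charge. In the aldehyde, C8 is joined by a double bond to O1, and C8 also carries one hydrogen and a benzene ring. The step drawn here, read from left to right, is a 1,3-dipolar cycloaddition of a nitrile oxide to a carbonyl group.

The nitrile oxide brings two ends to the step, C6 and O9, with N4 between them. The aldehyde brings the two atoms of its carbonyl group, C8 and O1. C6 bonds to O1 and O9 bonds to C8, so the two molecules are joined at both ends. C6-N4 drops to a double bond. O1-C8 drops to a single bond. The drawing has O9-N4 as a single bond on both sides. The formal charges on N4 and O9 are absent from the drawn product, which holds a five-membered ring running C8, O9, N4, C6, O1 and back to C8.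

The reacting atoms bear different company. C6 carries a trifluoromethyl group on both sides of the drawing, and N4 carries no substituent at all. C8 keeps its hydrogen and its benzene ring, and that six-membered ring bears a trifluoromethoxy group in the meta position relative to C8. The oxygen of that group has no label and takes no part in the bond changes. In the product, C8 is bonded to four different neighbours, and the drawing gives it one defined configuration.

The drawing fixes only the two ends of the step; the state of the bonds between those ends is a matter for the calculation. At the saddle point, C6, N4, O9, C8 and O1 form a ring of five atoms.

At B3LYP-D3(BJ)/def2-SVP in the gas phase: electronic energies, counted from the complex of the two partners; a bond's progress is the share made of its change in Wiberg bond order between the path's two ends. This step's barrier is 18.9 kcal/mol and its reaction energy -21.2 kcal/mol. The saddle point in numbers: C6-O1 1.87 Å (bond order 0.37) and O9-C8 2.31 Å (bond order 0.23). There the two forming bonds have come 30% of their way on the mean; in its class, 50 steps computed alike, the median is 30% and eight of ten lie between 27% and 31%: this step lies at that median. Halved at the median of their reaction energies, -28.4 kcal/mol, these steps show a median of 29% at the saddle points of the more downhill half and of 31% in the other half: in this class the bonds have come less far at the saddle points of the more downhill steps; this step is of the less downhill half. Beside two other classes computed alike, from the most downhill on, each with its median reaction energy and the median of how far the bonds have come at its saddle points: 281 steps of the kind a 1,3-dipolar cycloaddition of a nitrile imine to an alkene: -56.1 kcal/mol, 23%; this step's own class, 50 steps: -28.4 kcal/mol, 30%; 218 steps of the kind a [1,5]-sigmatropic shift of a silyl group around a cyclopentadiene ring: +1.8 kcal/mol, 51%. Within 3 points of the median of this step's class: there lie eight of ten or more of its steps, and so much a next step of the class has to allow for; less far the more downhill that next step is. This step's reaction energy is better taken from ωB97M-V/def2-TZVP, which on the same geometries gives -32.7 kcal/mol. At ωB97M-V/def2-TZVP the median reaction energy for this step's class would be about -38 kcal/mol in place of -28.4 kcal/mol.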